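I start with what is drawn. Each reactant, `CO[C:5]1=[N:2][C@H:8](C2OCCO2)[CH2:4]1` and `CO[C:5]1=[N:2][C@@H:8](c2ccccc2Cl)[CH2:4]1`, has a ring of four atoms. C5 carries the methoxy group and a double bond to N2. C4 is a plain methylene. C8 carries a hydrogen and the group that varies: a dioxolane ring in one member, 2-chlorophenyl in the other. That is the one change. It sits directly on C8, an end of the bond that breaks.

Now I commit to the bonds. C4-C8 breaks. C4-C5 rises to a double bond. N2-C8 rises to a double bond. C5-N2 drops to a single bond. The ring opens to a chain, `C=C(/N=C/C1OCCO1)OC` in one member and `C=C(/N=C/c1ccccc1Cl)OC` in the other.

What would the group on C8 do? The forecaster reasoned that C8 would carry a developing orbital as C4-C8 stretched. It expected the 2-chlorophenyl ring to overlap with that orbital and delocalize it. It reasoned that the ortho chlorine would twist the ring slightly and erode part of that benefit. The forecaster pictured the dioxolane group as a saturated carbon offering only weak donation. It expected the 2-chlorophenyl member to have the lower barrier, by a margin trimmed by the chlorine.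

Now I need energies. What follows is electronic energy at ωB97M-V/def2-TZVP on geometries from B3LYP-D3(BJ)/def2-SVP in the gas phase wherever nothing else is named, with each barrier counted from the reactant at its lowest located minimum.

On the order of the two members: the blind forecast that the 2-chlorophenyl member would have the lower barrier holds: the barrier in electronic energy above the reactant at its lowest located minimum at ωB97M-V/def2-TZVP//B3LYP-D3(BJ)/def2-SVP in the gas phase for the 1,3-dioxolan-2-yl member, 41.4 kcal/mol, is higher than that for the 2-chlorophenyl member, 35.8 kcal/mol. The blind forecast of 2.5 kcal/mol for the gap by which the 2-chlorophenyl member would lie below the other, both barriers taken in electronic energy above the reactant at its lowest located minimum at ωB97M-V/def2-TZVP//B3LYP-D3(BJ)/def2-SVP in the gas phase, came out 3.1 kcal/mol too small.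

I state the effect once more, from one member to the other: the barrier in electronic energy above the reactant at its lowest located minimum at ωB97M-V/def2-TZVP//B3LYP-D3(BJ)/def2-SVP in the gas phase of the 2-chlorophenyl member lies 5.6 kcal/mol below that of the 1,3-dioxolan-2-yl member.

Now I go to the transition states. By bond order is meant the Wiberg bond order in the IAO basis, by charge the IAO charge, at B3LYP-D3(BJ)/def2-SVP. The group sits on C8. The bond to ask about next is C4-C8, the one that breaks. Then I want the charges at its two ends, C4 and C8. Side by side, the two members are about the same in the C4-C8 distance, the charge on C4 and the charge on C8, all at the transition state. I take that as the finding.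

Where does each transition state sit along its step? The transition state is central in both members.

Next I look at where the step ends. How does each open chain stand against its ring? The reaction energy in electronic energy between the separate, relaxed molecules of the two sides at ωB97M-V/def2-TZVP//B3LYP-D3(BJ)/def2-SVP in the gas phase for the 1,3-dioxolan-2-yl member, 9.1 kcal/mol, is higher than that for the 2-chlorophenyl member, 3.8 kcal/mol.

I end on the method that built the geometries. The barrier in electronic energy above the reactant at its lowest located minimum at B3LYP-D3(BJ)/def2-SVP in the gas phase for the 1,3-dioxolan-2-yl member, 38.1 kcal/mol, is higher than that for the 2-chlorophenyl member, 30.4 kcal/mol.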